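We begin at the reactant end of the path, with both molecules on the board and every bond as drawn, and we write out the whole step at once: `COC(=O)[N:2]=[N+:5]=[N-:6].CC(C)C[CH:3]=[CH2:1]>>COC(=O)[N:2]1[N:5]=[N:6][C@H:3](CC(C)C)[CH2:1]1`.

Take the azide. N2 carries the ester group through a bond to the carbonyl carbon. N2 is doubly bonded to N5, and N5 is doubly bonded to N6. N5 bears the formal positive charge and N6 the formal negative charge, and the three nitrogens form a chain with N2 and N6 at its two ends. Now the alkene. C3 carries the branched alkyl chain and one hydrogen, C1 is the bare methylene end, and C1-C3 is the double bond.

Now we read across the arrow. The product as drawn holds a ring of five atoms: N2, N5, N6, C3 and C1. Two bonds form to close it, N2-C1 and N6-C3. Each end of the nitrogen chain is joined to one alkene carbon: N2 to the methylene end C1, N6 to the substituted carbon C3. C1-C3 drops to a single bond, and N2-N5 drops to a single bond. The ester group stays on N2, and the branched chain stays on C3.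

The step drawn here, read from left to right, is a 1,3-dipolar cycloaddition of an azide to an alkene.

We fix our terms now, ahead of any number. Energies are given in electronic energy at B3LYP-D3(BJ)/def2-SVP in the gas phase and a barrier is counted from the complex of the two partners, unless something else is named. Bond orders are Wiberg bond orders in the IAO basis.

How far apart stand N2 and C1, and N6 and C3, at the opening of the stretch in which the bonds change? In the calculation, once 1% of the stretch of the path in which the bonds change lies behind, the electronic energy at B3LYP-D3(BJ)/def2-SVP in the gas phase has come to 11.6 kcal/mol above the complex of the two partners; N2-C1 measures 2.53 Å (bond order 0.05), N6-C3 measures 2.71 Å (0.05).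

Where does the transition state lie? By the calculation, the transition state is reached at 46% of the stretch of the path in which the bonds change.

How far have the two forming bonds come there in bond order? As computed, the two forming bonds have made 34% of their change in bond order at the transition state, on average: by that measure (under 40% early, over 60% late) it is early; where it lies on the way, in per cent of the stretch, is another measure.

How high is that saddle point? The calculation finds a barrier of 19.5 kcal/mol at B3LYP-D3(BJ)/def2-SVP in the gas phase, in electronic energy, above the complex of the two partners. Beside it we write a barrier of 24.9 kcal/mol at ωB97M-V/def2-TZVP//B3LYP-D3(BJ)/def2-SVP in the gas phase, in electronic energy, above the complex of the two partners. The path runs in one stage.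

We return to N2-C1 and N6-C3 on the product side of the transition state. On the computed path, once 77% of the stretch of the path in which the bonds change lies behind, the electronic energy at B3LYP-D3(BJ)/def2-SVP in the gas phase has come to 8.3 kcal/mol above the complex of the two partners; N2-C1 measures 1.85 Å (bond order 0.70), N6-C3 measures 1.79 Å (0.75).

The path goes on beyond the point at 77% of that stretch: the energy there is still 31.2 kcal/mol above the minimum at the product end of the path. The calculation gives a reaction energy of -22.9 kcal/mol at B3LYP-D3(BJ)/def2-SVP in the gas phase, in electronic energy, between the minima at the two ends of the path.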